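In the sulfide `CC(=O)OCC[S:1]C`, S1 sits between a methyl group and a two-carbon chain that ends in the oxygen of an ester group. In the alkyl halide `COC[CH2:5][Br:8]`, C5 is a methylene carbon that bears Br8, and its neighbour is a methylene carbon that bears a methoxy group. Both partners are neutral as drawn.

The step as drawn is `CC(=O)OCC[S:1]C.COC[CH2:5][Br:8]>>COC[CH2:5][S@+:1](C)CCOC(C)=O.[Br-:8]`. The step drawn here, read from left to right, is a bimolecular alkylation of a sulfide by an alkyl halide to a sulfonium salt.

The S1-C5 bond forms and the C5-Br8 bond breaks. On the right, S1 bears three carbon groups and a formal positive charge, and Br8 stands alone as an anion.

What should happen at these atoms? The forecaster reasoned that such a displacement passes through a single transition state with both partial bonds present; it concluded that no intermediate should form. The forecaster reasoned that charge is created from neutral partners, so the transition state should lie late. The forecaster judged that C5-Br8 would have to lengthen before the sulfur could bind, so bond-breaking should lead bond-forming. The forecaster reasoned that the height of the barrier should be that of a neutral sulfide displacing bromide from a primary carbon in a polar medium.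

Now the path, from the reactant end onward. For the energies that come next, unless something else is named, an energy here is an electronic energy at B3LYP-D3(BJ)/ma-def2-SVP (with p functions on hydrogen) in a conductor-like polarizable continuum model of acetonitrile, and a barrier is counted from the complex of the two partners; the geometries were optimised in that medium too. The bond orders are of Wiberg's kind, in the IAO basis and the charges are IAO charges.

The two bonds to watch are S1-C5 and C5-Br8. 1% into the stretch of the path in which the bonds change, the electronic energy at B3LYP-D3(BJ)/ma-def2-SVP (with p functions on hydrogen) in a conductor-like polarizable continuum model of acetonitrile stands at 8.8 kcal/mol above the complex of the two partners; S1-C5 is 2.99 Å long (bond order 0.04), C5-Br8 is 2.08 Å long (0.90).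

Where does the transition state lie? The transition state lies at 47% of the stretch of the path in which the bonds change. As to its place among the bond changes, the blind forecast that the transition state would be late does not hold: judged by how far the bond changes have come at the transition state, 44% on average (under 40% early, over 60% late), the transition state is central; the per cent of the stretch says where it lies on the way, which is another measure.

How high does it stand? The calculation gives a 23.5 kcal/mol barrier in electronic energy above the complex of the two partners at ωB97M-V/def2-TZVP//B3LYP-D3(BJ)/ma-def2-SVP (with p functions on hydrogen) in a conductor-like polarizable continuum model of acetonitrile. The path itself carries an 18.0 kcal/mol barrier in electronic energy above the complex of the two partners at B3LYP-D3(BJ)/ma-def2-SVP (with p functions on hydrogen) in a conductor-like polarizable continuum model of acetonitrile. The blind forecast of 20.0 kcal/mol for the barrier in electronic energy above the complex of the two partners at B3LYP-D3(BJ)/ma-def2-SVP (with p functions on hydrogen) in a conductor-like polarizable continuum model of acetonitrile came out 2.0 kcal/mol too high, which counts as a hit.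

Do the two bonds change together or one after the other? C5-Br8 reaches half of its change at 45% of the stretch of the path in which the bonds change; S1-C5 reaches half of its change at 56% of that stretch. The blind forecast that C5-Br8 would change before S1-C5 along the path has the numbers leaning in its favour: they put C5-Br8 ahead, though not by enough on every measure for a firm call.

How many stages does the path run through? The forecast that the path would run in one stage holds: along the path the bonds change in one stage.

Then the atoms to watch are again S1, C5 and Br8. 100% into the stretch of the path in which the bonds change, the electronic energy at B3LYP-D3(BJ)/ma-def2-SVP (with p functions on hydrogen) in a conductor-like polarizable continuum model of acetonitrile stands at 0.9 kcal/mol above the complex of the two partners; S1-C5 is 1.95 Å long (bond order 0.89), C5-Br8 is 3.02 Å long (0.04). The point at 100% of that stretch is not the path's end: its energy stands 9.2 kcal/mol above the minimum at the product end of the path. The step comes out with a reaction energy of -8.3 kcal/mol in electronic energy between the minima at the two ends of the path at B3LYP-D3(BJ)/ma-def2-SVP (with p functions on hydrogen) in a conductor-like polarizable continuum model of acetonitrile.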